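`O=[N+]([O-])c1ccc([N:9]=[N+:6]=[N-:3])cc1.C[C:1]#[C:8]c1ccoc1`

Two bonds have to be made here, N9-C1 and N3-C8, and the reaction as drawn names the atoms that carry them: `O=[N+]([O-])c1ccc([N:9]=[N+:6]=[N-:3])cc1.C[C:1]#[C:8]c1ccoc1>>C[c:1]1[n:9](-c2ccc([N+](=O)[O-])cc2)[n:6][n:3][c:8]1-c1ccoc1`. The step drawn here, read from left to right, is a 1,3-dipolar cycloaddition of an azide to an alkyne.

Take nothing on trust and read the labels one at a time. N9 is the azide nitrogen that carries the benzene ring, and that ring bears a nitro group para to it. N6 is the middle nitrogen of the chain, with a formal plus charge. N3 is the open end of the chain, with a formal minus charge. In the other reactant, C1 carries the methyl group and C8 carries the furan ring. No atom leaves either reactant.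

Now the drawing on the right of the arrow. N9 is bonded to C1, N6 is bonded to N9 and N3, and C8 is bonded to N3 and C1. That makes a ring of five atoms, three nitrogens and two carbons, with the benzene ring on N9, the methyl group on C1 and the furan ring on C8. N9-N6, N6-N3 and C1-C8 link the same atoms on both sides of the arrow, yet each is drawn differently: C1-C8 is a triple bond on the left and a ring bond on the right, and the two nitrogen-nitrogen links of the chain become ring bonds as well.

The terms need fixing: unless something else is named, an energy here is an electronic energy at B3LYP-D3(BJ)/def2-SVP in the gas phase and a barrier is counted from the complex of the two partners. Likewise, the bond orders are of Wiberg's kind, in the IAO basis.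

Where on the path does the transition state lie? The transition state is reached at 29% of the stretch of the path in which the bonds change. And how high does it stand? The climb comes to a 23.6 kcal/mol barrier in electronic energy above the complex of the two partners at B3LYP-D3(BJ)/def2-SVP in the gas phase. Beside it stands a 28.0 kcal/mol barrier in electronic energy above the complex of the two partners at ωB97M-V/def2-TZVP//B3LYP-D3(BJ)/def2-SVP in the gas phase.

How far have the two forming bonds come at that saddle point? At the transition state the two forming bonds stand, on average, at 22% of their change in bond order; under 40% counts as early and over 60% as late, so it is early; the per cent of the stretch measures something else, the place on the way. Along the path the bonds change in one stage.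

Past the transition state, how long are N9-C1 and N3-C8? 50% into the stretch of the path in which the bonds change, the electronic energy at B3LYP-D3(BJ)/def2-SVP in the gas phase stands at 17.3 kcal/mol above the complex of the two partners; N9-C1 is 2.12 Å long (bond order 0.46), N3-C8 is 1.80 Å long (0.67). Then how long are N9-C1 and N3-C8, and what are their bond orders? 96% into that stretch the energy stands at -31.8 kcal/mol; N9-C1 is 1.52 Å long (bond order 1.10), N3-C8 is 1.40 Å long (1.22). From the point at 96% of that stretch the energy has 27.3 kcal/mol yet to fall to the minimum at the product end of the path. The calculation gives a reaction energy of -59.1 kcal/mol in electronic energy between the minima at the two ends of the path at B3LYP-D3(BJ)/def2-SVP in the gas phase.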